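Which groups sit on the reacting atoms of `C=[N:6][CH3:8].C/[N:4]=[CH:1]/O>>C=[N:6][CH:1](O)[N:4](C)[CH3:8]`? In the left molecule, an imine, N6 carries the methyl carbon C8 and, through a double bond, a methylene end. In the right molecule, an imidic acid, N4 carries a methyl group and stands in a double bond to C1, and C1 carries a hydroxyl group and one hydrogen.

Sorted by what happens to the bonds, this step stands with steps that start from two molecules, from a public data set, recomputed at one level, in which likewise two carbon-nitrogen bonds form, a carbon-nitrogen bond breaks and a carbon-nitrogen double bond becomes a single bond. For the class it counts which bonds change and which of them share an atom, nothing else in the molecules; no member has more than 10 non-hydrogen atoms.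

Which bonds change between these atoms? A new bond joins the two molecules: C1-N6 forms. The methyl carbon C8 changes nitrogen: C8-N6 breaks and N4-C8 forms. In the right molecule, C1-N4 drops to a single bond.

How do the reacting atoms stand to one another at the saddle point? There C1, N4, C8 and N6 form a ring of four atoms. C1 lies between N4 and N6, and C8 lies between the same two nitrogens.

What is new in the product? `C=[N:6][CH:1](O)[N:4](C)[CH3:8]` is one molecule, with C1-N6 and N4-C8 as its new bonds. C1 now bears the hydroxyl group, one hydrogen, N4 and N6. N4 bears C1 and two methyl groups, C8 among them. N6 bears C1 and the methylene end.

The two barriers told here count from the separated molecules; in this class two molecules meet at the saddle point; all at B3LYP-D3(BJ)/def2-SVP, geometries and harmonic frequencies too, as ideal gases at 298.15 K and 1 atm each. Three terms lead from the electronic barrier to the free energy of activation: zero-point energy, thermal enthalpy, and minus the temperature times the entropy, each as a change. A correction of +12.7 kcal/mol leads from this step's barrier of 67.9 kcal/mol in electronic energy to 80.6 kcal/mol in free energy. Two molecules become one unit at the saddle point, so free motion turns into vibration: the entropy term alone comes to +13.3 kcal/mol. Counted over 102 of the class's steps, the correction has a median of +13.9 kcal/mol; the middle four fifths reach from +12.0 kcal/mol to +15.1 kcal/mol; the step told here lies inside that range. On a further step of the class add 13.9 kcal/mol to the electronic barrier and keep a margin of 1.9 kcal/mol: that held in at least four of five counted steps. This step's own sum, 81.8 kcal/mol, misses the computed 80.6 kcal/mol by 1.2 kcal/mol: inside the margin.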